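Each partner in `N#C[C:9]([CH:4]=[CH2:8])=[CH2:5].N#C[CH:7]=[CH2:1]>>N#C[C:9]1=[CH:4][CH2:8][C@@H:7](C#N)[CH2:1][CH2:5]1` carries one cyano group. In `[CH2:8]=[CH:4][C:9](=[CH2:5])C#N` it sits on C9, an inner carbon of the chain C5, C9, C4, C8. C4, the other inner carbon, bears a hydrogen, and the ends C5 and C8 are methylene carbons. In `[CH2:1]=[CH:7]C#N` the group sits on C7, and C1 beside it is a bare methylene end.

Which bonds must change? C8-C7 forms and C5-C1 forms, and a six-membered carbon ring closes. C8-C4, C9-C5 and C7-C1 each drops to a single bond, and C4-C9 rises to a double bond. In the drawn ring the two cyano groups stand on C9 and C7, with C4 and C8 between them on one side.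

The step drawn here, read from left to right, is a Diels-Alder reaction.

Where do the structures come from? The saddle point and the minima on both sides were optimised at B3LYP-D3(BJ)/def2-SVP, and every other level here is a single point on those geometries. The saddle point is exo, with the cyano group as the reference, and at it the reacting atoms form a ring of six atoms.

How high is that saddle point, and what separates the two sides? Unless something else is named, an energy here is an electronic energy at B3LYP-D3(BJ)/def2-SVP in the gas phase and a barrier is counted from the separated molecules. The calculation finds a barrier of 11.5 kcal/mol in electronic energy above the separated molecules at B3LYP-D3(BJ)/def2-SVP in the gas phase. Across the whole step comes a reaction energy of -48.0 kcal/mol in electronic energy between the separate, relaxed molecules of the two sides at B3LYP-D3(BJ)/def2-SVP in the gas phase.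

What does a single point at M06-2X/6-31G(d) give on those structures? For the saddle point it has a barrier of 14.3 kcal/mol in electronic energy above the separated molecules at M06-2X/6-31G(d)//B3LYP-D3(BJ)/def2-SVP in the gas phase. For the two sides it has a reaction energy of -53.4 kcal/mol in electronic energy between the separate, relaxed molecules of the two sides at M06-2X/6-31G(d)//B3LYP-D3(BJ)/def2-SVP in the gas phase. How far apart are the two barriers? With B3LYP-D3(BJ)/def2-SVP as the reference, M06-2X/6-31G(d)//B3LYP-D3(BJ)/def2-SVP gives a barrier, counted from the separated molecules, that is 2.8 kcal/mol higher, in electronic energy in the gas phase.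

What does a single point at PBE0-D3(BJ)/def2-TZVP give on the structures? The saddle point comes out with a barrier of 11.3 kcal/mol in electronic energy above the separated molecules at PBE0-D3(BJ)/def2-TZVP//B3LYP-D3(BJ)/def2-SVP in the gas phase. The two sides come out with a reaction energy of -53.0 kcal/mol in electronic energy between the separate, relaxed molecules of the two sides at PBE0-D3(BJ)/def2-TZVP//B3LYP-D3(BJ)/def2-SVP in the gas phase. And the shift of this barrier? With B3LYP-D3(BJ)/def2-SVP as the reference, PBE0-D3(BJ)/def2-TZVP//B3LYP-D3(BJ)/def2-SVP moves the barrier, counted from the separated molecules, by no more than 0.2 kcal/mol, in electronic energy in the gas phase: the two values count as about the same.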